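Start with what hangs on the reacting atoms of `c1cc([C@@H:4]([CH:8]=[CH2:9])[O:1][C:2]#[N:6])ccn1`. C4 is a carbon with four different neighbours: a hydrogen, the pyridyl ring attached through the ring carbon opposite the ring nitrogen, the vinyl group made of C8 and C9, and the oxygen O1. O1 carries the cyano group, carbon C2 triply bonded to the terminal nitrogen N6. C9 is a plain methylene end with nothing on it but hydrogen. The product is `c1cc(/[CH:4]=[CH:8]\[CH2:9][N:6]=[C:2]=[O:1])ccn1`. To get there, O1-C4 breaks and N6-C9 forms. C4-C8 rises to a double bond next to the pyridyl ring, and C8-C9 drops to a single bond. C2-O1 rises to a double bond, while N6-C2 drops to a double bond, which leaves the isocyanate group on C9. The atoms O1, C2, N6, C9, C8 and C4 close a ring of six atoms at the transition state.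

From the structures alone, the forecaster reasoned that a shift of this kind around a six-atom ring would go through one saddle point, with no intermediate on the way. The forecaster thought the isocyanate would be the more stable end, and it reasoned that the new alkene beside the pyridyl ring would add to the driving force. The forecaster concluded that the saddle point should therefore look like the starting cyanate. On timing, the forecaster argued that the ring on C4 should spread out whatever radical or cationic character appears there as the oxygen leaves, so the cleavage was expected to run in front of bond making at the unsubstituted methylene end. The forecaster also expected an easy reaction, and it reasoned that the pyridyl group on C4 would ease it further.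

Now to the computed path, from the cyanate end onward. Two conventions come with it: what follows is electronic energy at B3LYP-D3(BJ)/def2-SVP in the gas phase wherever nothing else is named, with each barrier counted from the minimum at the reactant end of the path, and charges are IAO charges and bond orders are Wiberg bond orders in the IAO basis.

The thing to watch on the way up is the distance from oxygen to C4, set against the gap between N6 and C9. In the calculation, 25% into the stretch of the path in which the bonds change, the electronic energy at B3LYP-D3(BJ)/def2-SVP in the gas phase stands at 12.3 kcal/mol above the minimum at the reactant end of the path; N6-C9 is 2.62 Å long (bond order 0.10), O1-C4 is 1.93 Å long (0.43). The top of the climb comes out as a barrier of 12.7 kcal/mol in electronic energy above the minimum at the reactant end of the path at B3LYP-D3(BJ)/def2-SVP in the gas phase. A second energy evaluation on the same geometries yields a barrier of 18.2 kcal/mol in electronic energy above the minimum at the reactant end of the path at ωB97M-V/def2-TZVP//B3LYP-D3(BJ)/def2-SVP in the gas phase. On the height, the blind forecast of 22.0 kcal/mol for the barrier in electronic energy above the minimum at the reactant end of the path at B3LYP-D3(BJ)/def2-SVP in the gas phase lies 9.3 kcal/mol over the calculated value.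

Where does that top sit along the stretch? The transition state lies at 32% of the stretch of the path in which the bonds change. Regarding its position, the blind forecast that the transition state would be early holds: judged by how far the bond changes have come, the transition state is early.

Past the top, the place to look is the nitrogen end, where the new bond to C9 has to be made. At a point beyond the saddle, 76% into the stretch of the path in which the bonds change, the electronic energy at B3LYP-D3(BJ)/def2-SVP in the gas phase stands at 1.7 kcal/mol below the minimum at the reactant end of the path; N6-C9 is 1.86 Å long (bond order 0.63), O1-C4 is 2.50 Å long (0.05).

Do the two bonds change side by side or in turn? As to the sequence, the blind forecast that O1-C4 would change before N6-C9 along the path holds: along the path O1-C4 changes before N6-C9. What remains is the number of stages. The forecast that the path would run in one stage holds: the path has a single stage.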